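What has to happen to the bonds in `c1cc(/[CH:1]=[CH:5]/[CH2:8][O:2][CH:6]=[CH2:7])ccn1>>c1cc([C@H:1]([CH2:7][CH:6]=[O:2])[CH:5]=[CH2:8])ccn1`, and how high is the barrier for it?

Start with the bonds that have to be made and broken: C7-C1 forms and O2-C8 breaks. Those two are the only bonds that form or break in this step, and every other change is a shift of bond order between neighbours.

To see how the two belong to each other, walk along the reactant from the ring. C1 carries the nitrogen-bearing ring, at the ring carbon opposite the nitrogen, and it is double-bonded to C5. C5 is joined to the methylene carbon C8, C8 to O2, O2 to C6, and C6 is double-bonded to the terminal carbon C7. That makes a chain of six atoms, C1, C5, C8, O2, C6, C7, with a double bond at each end. The new bond joins the two ends of the chain, and the bond that breaks is the middle one.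

Now the neighbours. O2 ends up bonded to C6 alone, so C6-O2 rises to a double bond. C8 parts from the oxygen, and C8-C5 rises to a double bond. C7-C6 drops to a single bond, and C5-C1 drops to a single bond.

Read the product from C1: it carries a hydrogen, the nitrogen-bearing ring, the vinyl group made of C5 and C8, and the methylene carbon C7, which is bonded to the aldehyde group of C6 and O2. Four different groups stand on C1, so the product has a stereocentre there. No bond of the nitrogen-bearing ring is among the changes.

All six changes belong to the same step. At the saddle point between the two structures the reacting atoms form a ring of six atoms, in the shape of a boat.

No structure was relaxed in a solvent: each number there rests on single points at the gas-phase geometries and is set against the gas phase; energies are electronic, at B3LYP-D3(BJ)/def2-SVP, the barrier counted from the minimum at the reactant end of the path; 0.5 kcal/mol or less counts as about the same. The calculation gives this step a barrier of 30.9 kcal/mol in the gas phase. The conductor-like model lowers the barrier by 1.3 kcal/mol in acetonitrile and lowers it by 0.7 kcal/mol in toluene. SMD lowers the barrier by 0.8 kcal/mol in acetonitrile and lowers it by 0.4 kcal/mol in toluene: the second counts as about the same as in the gas phase. For each solvent the two continuum models, the conductor-like one and SMD, give barriers within 0.5 kcal/mol of each other. The charges are IAO charges. The labelled atoms are C1, C5 and C8 of the allylic chain, O2, and C6 and C7 of the vinyl end, and at them C7-C1 forms, O2-C8 breaks, C6-O2 rises to a double bond, C8-C5 rises to a double bond, C7-C6 drops to a single bond and C5-C1 drops to a single bond. Signs aside, the labelled atoms bear 0.16 e more charge at the transition state than at the reactant end of the path. Of every 100 steps computed alike whose labelled atoms bear over 0.10 e more charge, signs aside, at the transition state, acetonitrile in the conductor-like model lowers the barrier in 64, leaves it about the same in 20 and raises it in 16: this step is one of the 64 with the lower barrier; in SMD acetonitrile lowers this step's barrier.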